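`O=[C:9]=[CH:6]F.O=[N+]([O-])c1cccc([CH:8]=[O:7])c1`

Two bonds have to be made: C6-C8 forms and C9-O7 forms. Two others stay but change: C6-C9 drops to a single bond and C8-O7 drops to a single bond. Nothing breaks outright as drawn. Written out for the fluoro member, the whole change is `O=[C:9]=[CH:6]F.O=[N+]([O-])c1cccc([CH:8]=[O:7])c1>>O=[N+]([O-])c1cccc([C@@H:8]2[C@@H:6](F)[C:9](=O)[O:7]2)c1`. C6 and C9 are the two carbons of the ketene, with C9 carrying the oxygen. C8 and O7 are the carbon and oxygen of the aldehyde group in `O=[N+]([O-])c1cccc([CH:8]=[O:7])c1`. That aldehyde is the same in all four members: a benzene ring with a nitro group placed meta to the aldehyde group. The product is a lactone with a four-membered ring, one ring oxygen and a ring carbonyl, here `O=C1O[C@H](c2cccc([N+](=O)[O-])c2)[C@H]1F`.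

What differs sits on one atom. The group on C6 is the only thing that varies, and it stands directly on a carbon that takes up a new bond. Three members carry a halogen there: the fluoro member `O=C=CF`, the bromo member `O=C=CBr` and the chloro member `O=C=CCl`. The methyl member `CC=C=O` carries a carbon group in that place. Drawn side by side, the four reactions differ in nothing else.

How high is the climb for each ketene? Barriers are counted from the separated molecules; unless something else is named they are given in electronic energy, in the gas phase, at ωB97M-V/def2-TZVP//B3LYP-D3(BJ)/def2-SVP. The calculation lines the four up in rising order of the barrier in electronic energy above the separated molecules at ωB97M-V/def2-TZVP//B3LYP-D3(BJ)/def2-SVP in the gas phase: the fluoro member, 11.8 kcal/mol; the chloro member, 17.0 kcal/mol; the bromo member, 18.7 kcal/mol; the methyl member, 23.0 kcal/mol. Between them the members span a range of 11.2 kcal/mol between the lowest and the highest value of the barrier in electronic energy above the separated molecules at ωB97M-V/def2-TZVP//B3LYP-D3(BJ)/def2-SVP in the gas phase in the series.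

What else changes from one ketene to the next? A chemist can start with the transition states themselves. For what follows, charges are IAO charges and bond orders are Wiberg bond orders in the IAO basis, at B3LYP-D3(BJ)/def2-SVP. How far has the new carbon-oxygen bond come? In rising order of the length of C9-O7 at the transition state: the bromo member, 1.64 Å, and the methyl member, 1.64 Å, and the chloro member, 1.66 Å, about the same; the fluoro member, 1.76 Å. In rising order of the share of its change in bond order that C9-O7 has made at the transition state: the fluoro member, 40%; the chloro member, 51%, and the bromo member, 53%, and the methyl member, 54%, about the same.

And the C6-C8 bond? In the optimised structures, C6-C8 has made 19% of its change in bond order at the transition state of the fluoro member, and C6-C8 has made 22% of its change in bond order at the transition state of the bromo member. Likewise, C6-C8 has made 21% of its change in bond order at the transition state of the chloro member, and C6-C8 has made 26% of its change in bond order at the transition state of the methyl member. At the transition state of the bromo member, C9-O7 is further along than C6-C8, and C9-O7 is further along than C6-C8 at the transition state of the methyl member. At the transition state of the chloro member, C6-C8 is less advanced than C9-O7.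

Where does each transition state stand on the path? The transition state of the fluoro member is early, and the transition state of the bromo member is early. The transition state of the chloro member is early, and the transition state of the methyl member is central.

C6 bears the group that varies. The next thing to ask about is the charge on that atom and on its neighbour in the ketene. In rising order of the charge on C6 at the transition state: the bromo member, -0.40 e; the chloro member, -0.34 e; the methyl member, -0.28 e; the fluoro member, -0.04 e. In rising order of the charge on C9 at the transition state: the fluoro member, 0.40 e; the chloro member, 0.43 e, and the methyl member, 0.43 e, and the bromo member, 0.44 e, about the same. Does the charge on C6 go along with the barrier?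

Among the four members, in four of the six pairs that differ in both, the lower barrier in electronic energy above the separated molecules at ωB97M-V/def2-TZVP//B3LYP-D3(BJ)/def2-SVP in the gas phase goes with the less negative charge on C6 at the transition state, in the other two with the more negative: the two do not go one way together.

Now the whole reaction, from the separate molecules to the ring. The computed fluoro case carries a reaction energy for the fluoro member of -41.6 kcal/mol in electronic energy between the separate, relaxed molecules of the two sides at ωB97M-V/def2-TZVP//B3LYP-D3(BJ)/def2-SVP in the gas phase. Next comes a reaction energy for the bromo member of -33.2 kcal/mol in electronic energy between the separate, relaxed molecules of the two sides at ωB97M-V/def2-TZVP//B3LYP-D3(BJ)/def2-SVP in the gas phase. Then stands a reaction energy for the chloro member of -34.6 kcal/mol in electronic energy between the separate, relaxed molecules of the two sides at ωB97M-V/def2-TZVP//B3LYP-D3(BJ)/def2-SVP in the gas phase. The calculation closes the set with a reaction energy for the methyl member of -32.2 kcal/mol in electronic energy between the separate, relaxed molecules of the two sides at ωB97M-V/def2-TZVP//B3LYP-D3(BJ)/def2-SVP in the gas phase. Does the reaction energy go along with the barrier here?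

Among the four members, in every pair that differs in both, the lower barrier in electronic energy above the separated molecules at ωB97M-V/def2-TZVP//B3LYP-D3(BJ)/def2-SVP in the gas phase goes with the lower reaction energy between the separate, relaxed molecules of the two sides; in one further pair the barrier differs though the reaction energy does not.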